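Put yourself where the forecaster stood. It had the structures, the bonds that change, the level and the medium, and it had no number of the calculation. Here is the reaction as it had it: `C=[C:4]1C[N:9](C)[CH2:5][NH:2]1>>[NH:2]=[CH2:5].C=[C:4]1C[N:9]1C`.

What can you read off that? The reactant `C=[C:4]1C[N:9](C)[CH2:5][NH:2]1` is a five-membered ring with two nitrogens, N2 and N9. C5 sits between them. C4 carries an exocyclic methylene group, N2 carries a hydrogen and N9 carries a methyl group. Which bonds change? N2-C4 breaks, C5-N9 breaks and N9-C4 forms across the ring. C5-N2 rises to a double bond. The ring falls into two products: `[CH2:5]=[NH:2]`, built from N2 and C5, and the three-membered ring `C=[C:4]1C[N:9]1C`, which holds C4, N9 and the remaining ring carbon.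

What did the forecaster make of this? The forecaster pictured N9 reaching across to C4 as N2 departs from that same carbon. It reasoned that the new bond would close a three-membered ring onto a carbon already in a double bond. It expected the cost of that small ring to be felt at the transition state. It mistook N2, an enamine nitrogen conjugated with the exocyclic double bond, for a plain amine nitrogen with no stabilising push beyond its lone pair. The forecaster argued that the one real compensation would be the new double bond between N2 and C5. It expected that double bond to become strong only late on the path. The forecaster judged the step clearly uphill in energy. It reasoned that the transition state should therefore lie toward the product side and be late. It expected N2-C4 to be long and stretched at that point, and it expected N9-C4 to be largely formed. It also expected a costly step overall, and it guessed a figure for the barrier and a length for each of these two bonds.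

Now to the calculation. Before any energy, you need the ground rules: the level is ωB97M-V/def2-TZVP//B3LYP-D3(BJ)/def2-SVP in the gas phase and the energies are given in electronic energy, unless something else is named; a barrier is counted from the minimum at the reactant end of the path. How high is the pass? On the geometries optimised at B3LYP-D3(BJ)/def2-SVP, the saddle point's and those of the minima on both sides, the barrier in electronic energy above the minimum at the reactant end of the path in the gas phase comes to 97.2 kcal/mol at B3LYP-D3(BJ)/def2-SVP, 96.0 kcal/mol at M06-2X/def2-TZVP and 97.4 kcal/mol at ωB97M-V/def2-TZVP. The blind forecast of 62.0 kcal/mol for the barrier in electronic energy above the minimum at the reactant end of the path at ωB97M-V/def2-TZVP//B3LYP-D3(BJ)/def2-SVP in the gas phase lies 35.4 kcal/mol under the calculated value. For the step as a whole you get a reaction energy in electronic energy between the minima at the two ends of the path at ωB97M-V/def2-TZVP//B3LYP-D3(BJ)/def2-SVP in the gas phase that comes to 50.1 kcal/mol.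

What does the top of the pass look like? The reacting atoms, N2, C4, N9 and C5, form a ring of four atoms there. The optimised structure has a single imaginary frequency of 323i cm-1. And what moves in that mode? N2-C4 makes up 76% of the stretching of the three forming and breaking bonds in the imaginary mode. C5-N9 makes up 18% of the stretching of the three forming and breaking bonds in the imaginary mode, and N9-C4 makes up 6% of the stretching of the three forming and breaking bonds in the imaginary mode.

Take the new bond. Its two values are N9-C4 at 1.38 Å at the product end of the path and N9-C4 at 1.51 Å at the transition state. The forecast of 1.95 Å for N9-C4 is 0.44 Å longer than the calculated value.

Turn to the bond that leaves C4. The path starts with N2-C4 at 1.39 Å at the reactant end of the path and then comes N2-C4 at 2.17 Å at the transition state. As for this distance, the forecast of 2.15 Å for N2-C4 is 0.02 Å shorter than the calculated value and counts as a hit.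

That leaves C5-N9, with C5-N9 at 1.45 Å at the reactant end of the path and then C5-N9 at 1.56 Å at the transition state.

How far has each bond come? By bond order is meant the Wiberg bond order in the IAO basis, by charge the IAO charge, at B3LYP-D3(BJ)/def2-SVP. Start with the two nitrogens. The calculation places -0.36 e on N2 at the reactant end of the path and -0.65 e on N2 at the transition state. Alongside stand -0.25 e on N9 at the reactant end of the path and -0.03 e on N9 at the transition state.

The saddle point carries an N9-C4 bond order of 0.82, an N2-C4 bond order of 0.30 and a C5-N9 bond order of 0.78. Beside them stands a C5-N2 bond order of 1.20. Expressed as progress, N9-C4 has covered 76% of the way to its product bond order, and N2-C4 has covered 74% of the way to its product bond order. C5-N9 has covered 24% of the way to its product bond order. At the transition state, N9-C4 is further along than C5-N9, and N2-C4 is further along than C5-N9 at the transition state. The step has a synchronicity of 0.70 at the transition state. The three forming and breaking bonds have made 58% of their change in bond order on average at the transition state, and the path runs in one stage. Concerning the place of the saddle point on the path, the blind forecast that the transition state would be late does not hold: the transition state is central.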